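How much of this step has already happened by the time we stand on its saddle point? Let us put it on the board: `FC(F)(F)[C:2](C(F)(F)F)=[O+:1][O-:5].CC[OH:3]>>CC[O:3][C:2](C(F)(F)F)(C(F)(F)F)[O:1][OH:5]`. As drawn, from left to right, this step is an addition of the O-H bond of a single water or alcohol molecule across a carbonyl oxide, computed in the gas phase. Partner A is `[O-:5][O+:1]=[C:2](C(F)(F)F)C(F)(F)F`, which bears O1, C2 and O5, and partner B is `CC[OH:3]`, which bears O3 and H3.

Start with partner A. C2 bears two trifluoromethyl groups and is drawn with a double bond to O1; O1 carries the positive formal charge and O5, joined to it, the negative one. Partner B has O3 between an ethyl group and H3. Reading across the arrow, two bonds form, C2-O3 and O5-H3, and one breaks, O3-H3. In the same step C2-O1 drops to a single bond.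

Our questions are plain. When O3 stands close to C2, where is H3? Has it left O3, has it reached O5, or does it hang between them? And which frontier orbitals face each other across the narrower gap? The gap from the HOMO of partner B to the LUMO of partner A at B3LYP-D3(BJ)/def2-SVP, 3.2 eV, is smaller than the gap from the HOMO of partner A to the LUMO of partner B at B3LYP-D3(BJ)/def2-SVP, 9.4 eV.

Now the saddle point. We put a ruler on the structure and find C2-O3 at 2.05 Å and O5-H3 at 1.71 Å and O3-H3 at 1.01 Å at the transition state. Those are distances; for progress we want a second scale, and the bond orders are of Wiberg's kind, in the IAO basis, at B3LYP-D3(BJ)/def2-SVP. The saddle point carries a C2-O3 bond order of 0.29 at the transition state, an O5-H3 bond order of 0.15 and an O3-H3 bond order of 0.71. The drawn double bond C2-O1 shows a C2-O1 bond order of 1.42.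

How far has each bond come on its way from one end of the path to the other? At the new bond to C2, C2-O3 stands at 23% of its change in bond order. On the route of the hydrogen, O5-H3 stands at 15% of its change in bond order, and O3-H3 stands at 14% of its change in bond order. What connects the two bonds to H3? At the transition state, O5-H3 and O3-H3 are about equally far along, and along the path O5-H3 and O3-H3 change together. The three forming and breaking bonds have made 17% of their change in bond order on average at the transition state. Where does that place the saddle point, and does the path break into separate stages? The saddle point is early, and along the path the bonds change in one stage.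

Only now do we ask about energy. What follows is free energy (low modes after Grimme, 1 atm) at ωB97M-V/def2-TZVP on geometries from B3LYP-D3(BJ)/def2-SVP in the gas phase, with each barrier counted from the complex of the two partners, wherever nothing else is named. What does it cost to bend each partner into shape? The electronic distortion energy of partner B at B3LYP-D3(BJ)/def2-SVP in the gas phase, 1.7 kcal/mol, is smaller than that of partner A, 13.8 kcal/mol. What do the bent partners give back when they meet? The calculation finds an electronic interaction energy of -26.7 kcal/mol between the two distorted partners at the transition state at B3LYP-D3(BJ)/def2-SVP in the gas phase. How high, then, is the climb? We arrive at a barrier of 2.0 kcal/mol above the complex of the two partners, in free energy (low modes after Grimme, 1 atm) at ωB97M-V/def2-TZVP//B3LYP-D3(BJ)/def2-SVP in the gas phase. The step closes with a reaction energy that comes to -51.3 kcal/mol between the minima at the two ends of the path, in free energy (low modes after Grimme, 1 atm) at ωB97M-V/def2-TZVP//B3LYP-D3(BJ)/def2-SVP in the gas phase.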